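A: Here is the step as drawn: `C[N:6](Cc1ncc2ccccc2c1CN)[C@H]1CCCc2cccnc21.C=C[CH2:5][Br:7]>>C=C[CH2:5][N@@+:6](C)(Cc1ncc2ccccc2c1CN)[C@H]1CCCc2cccnc21.[Br-:7]`. N6 carries three carbon groups: a methyl group, a methylene joined to an isoquinoline ring, and a ring carbon of a tetrahydroquinoline. The isoquinoline also bears a primary aminomethyl group on the neighbouring ring carbon. C5 is a methylene carbon that carries Br7 and a vinyl group.

B: And on the right-hand side?

A: N6 has four carbon groups and a formal positive charge, and Br7 is a bromide anion. N6-C5 forms and C5-Br7 breaks. The step is a halide displacement at carbon by a tertiary amine.

B: Two things are open, then. How large is the barrier, and is that height one number or several?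

A: Take the terms plainly: the zero is the isolated molecules, in gas-phase electronic energy, where nothing else is named. The neural network potential OrbMol v2 provided both energies and geometries. This step has an 18.5 kcal/mol barrier, in electronic energy, above the separate molecules. The barrier is that of a single initial conformer.

B: What becomes of that in free energy, and how are the soft vibrations handled?

A: In the treatment after Grimme, each vibration's entropy lies between that of a harmonic oscillator and that of a free rotor, the softer vibrations nearer the rotor, while zero-point energy and enthalpy stay harmonic. Free energy (low modes treated after Grimme, 298 K, 1 atm) instead of electronic energy lifts the barrier counted from the separate molecules by 15.0 kcal/mol. The step then has a 33.5 kcal/mol barrier, in free energy, above the separated molecules.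

B: The two molecules can also meet and stay in contact. What does the count look like when the zero is that pair?

A: The calculation also gives a 26.4 kcal/mol barrier, in electronic energy, above the two partners' complex. Counting from the complex of both partners instead of the isolated molecules puts 7.9 kcal/mol on the electronic barrier. For the same saddle point there is also a 27.7 kcal/mol barrier, in free energy, above the two partners' complex. The potential stands in for ωB97M-V with def2-TZVPD.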